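What barrier does the step `C[SiH:4](C)[O:1]/[CH:2]=[CH:8]\[CH:5]=[N:7]\CC#N>>C[SiH:4](C)[N:7](CC#N)/[CH:5]=[CH:8]\[CH:2]=[O:1]` have, and where does that barrier stand among the steps of its class?

In the reactant `C[SiH:4](C)[O:1]/[CH:2]=[CH:8]\[CH:5]=[N:7]\CC#N`, the silicon atom Si4 bears two methyl groups and a hydrogen and is bonded to O1. O1 sits on C2, at one end of an open chain: C2 is joined by a double bond to C8, C8 by a single bond to C5, and C5 by a double bond to N7. N7, at the other end of the chain, bears a cyanomethyl group, and C2, C8 and C5 each carry one hydrogen.

As drawn, from left to right, this step is a 1,5-shift of a silyl group from oxygen to nitrogen.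

N7-Si4 forms and O1-Si4 breaks. Along the chain, C8-C2 drops to a single bond, C5-C8 rises to a double bond, N7-C5 drops to a single bond, and C2-O1 rises to a double bond. In the product `C[SiH:4](C)[N:7](/[CH:5]=[CH:8]\[CH:2]=[O:1])CC#N`, N7 bears the silyl group beside the cyanomethyl group and C5, and O1 is the oxygen of an aldehyde group at C2.

On geometries from B3LYP-D3(BJ)/def2-SVP throughout: electronic energies in the gas phase, with barriers from the reactant at its lowest located minimum. At M06-2X/def2-TZVP this step's barrier is 6.7 kcal/mol, at ωB97M-V/def2-TZVP 5.3 kcal/mol: a move by -1.4 kcal/mol. Of its class 64 steps are computed alike: for them that move has a median of -1.2 kcal/mol, and eight of ten lie between -1.8 kcal/mol and -0.7 kcal/mol: this step lies inside that span. Take the barrier at M06-2X/def2-TZVP of a next step computed alike and add the median of its class; the barrier at ωB97M-V/def2-TZVP should lie within 0.6 kcal/mol of that: eight of ten or more of the counted steps lay inside. Taken as it is, this step's barrier at M06-2X/def2-TZVP misses the one at ωB97M-V/def2-TZVP by 1.4 kcal/mol; the class's median added gives a sum of 5.5 kcal/mol, 0.2 kcal/mol away: within the allowance. This step is itself among the 64 steps counted.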